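The forecaster saw only the drawn structures, the list of bonds that change, and the kind of number that was wanted; no energy, no distance and no bond order of the calculation lay before it. The whole step reads `Cl/[CH:4]=[CH:8]\[CH:3]=[CH2:7].O=C1C=C(F)C(=O)[CH:5]=[CH:6]1>>O=C1C=C(F)C(=O)[C@H:5]2[C@H:4](Cl)[CH:8]=[CH:3][CH2:7][C@@H:6]12`. In it partner A is `[CH2:7]=[CH:3]/[CH:8]=[CH:4]\Cl`, which bears C3, C4, C7 and C8, and partner B is `O=C1[CH:6]=[CH:5]C(=O)C(F)=C1`, which bears C5 and C6. On partner A a chain of four carbon atoms runs from C7 through C3 and C8 to C4, and C4 bears the chlorine atom, while C7 is a plain methylene end. On partner B the atoms C5 and C6 are joined by a double bond that lies between the two carbonyl groups of a six-membered ring, and the fluorine atom stands on the other double bond of that ring. The drawn product tells what must happen. C7-C6 forms and C4-C5 forms, so a new six-membered carbocycle is fused to the old ring. C7-C3 drops to a single bond, C8-C4 drops to a single bond, C6-C5 drops to a single bond, and C3-C8 rises to a double bond.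

From these structures the forecaster reasoned toward a barrier. It thought that the two carbonyl groups beside C5 and C6 would make partner B a strong acceptor, and that the fluorine atom would add to this. The chlorine atom on C4 was expected to take back some of partner A's reactivity, and the forecaster assumed a further cost for bringing the four-carbon chain into the shape that the ring closure needs. The barrier should therefore come out as that of a well activated pair, made somewhat worse by the halogen. For the geometry, the forecaster argued that the halogen-bearing end would be perturbed by its substituent, so that C4-C5 should be the longer of the two new contacts and C7-C6 the tighter one. The forecaster judged that both contacts would still stand beyond single-bond length at the saddle point. It reasoned further that the chain of partner A would be only partly reorganised there, so that the transition state should lie on the early side of the path.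

The calculation locates an endo saddle point in which the reacting atoms form a ring of six atoms, and along the path the bonds change in one stage. At the methylene end the optimised structure has a C7-C6 distance of 2.20 Å at the transition state; the forecast of 2.20 Å for C7-C6 was exactly right, which counts as a hit. The chlorine-bearing end shows a C4-C5 distance of 2.27 Å. For this second contact, the forecast of 2.40 Å for C4-C5 was 0.13 Å too long, which counts as a hit. For the finished ring the calculation gives a C7-C6 distance of 1.54 Å at the product end of the path and a C4-C5 distance of 1.53 Å.

How far the bonding has changed at the saddle point is a question for bond orders; charges are IAO charges and bond orders are Wiberg bond orders in the IAO basis, at B3LYP-D3(BJ)/def2-SVP. By that count C7-C6 stands at 38% of its change in bond order at the transition state, and C4-C5 stands at 33% of its change in bond order. The four bonds inside the reacting ring that are drawn double on one side of the step stand at a bond order of 1.45 for C7-C3, a bond order of 1.43 for C8-C4 and a bond order of 1.41 for C6-C5, with a bond order of 1.42 for C3-C8. On average the two forming bonds stand at 35% of their change in bond order. On the place of the saddle point along the path, the blind forecast that the transition state would be early holds: the saddle point is early.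

The electrons have also moved between the two molecules: partner A has given up 0.17 e of charge at the transition state. The orbital energies go with that direction, because the gap from the HOMO of partner B to the LUMO of partner A at B3LYP-D3(BJ)/def2-SVP, 6.5 eV, is larger than the gap from the HOMO of partner A to the LUMO of partner B at B3LYP-D3(BJ)/def2-SVP, 2.6 eV.

There remains the height of the saddle point. Throughout, energies are given in enthalpy at ωB97M-V/def2-TZVP//B3LYP-D3(BJ)/def2-SVP in the gas phase, unless something else is named, and a barrier is counted from the separated molecules. The two partners pay unequally for reaching their shapes at the saddle point: the electronic distortion energy of partner A at B3LYP-D3(BJ)/def2-SVP in the gas phase, 25.8 kcal/mol, is larger than that of partner B, 9.7 kcal/mol. Against these costs stands an electronic interaction energy of -24.2 kcal/mol between the two distorted partners at the transition state at B3LYP-D3(BJ)/def2-SVP in the gas phase. The continuum models change the result as follows: going from the gas phase to the SMD (solvation model based on density) continuum model of toluene at B3LYP-D3(BJ)/def2-SVP, in electronic energy, moves the barrier, counted from the separated molecules, by 0.8 kcal/mol, which counts as about the same, and going from the gas phase to the SMD (solvation model based on density) continuum model of acetonitrile at B3LYP-D3(BJ)/def2-SVP, in electronic energy, moves the barrier, counted from the separated molecules, by 0.3 kcal/mol, which counts as about the same. The step as a whole has a reaction energy of -41.1 kcal/mol in enthalpy between the separate, relaxed molecules of the two sides at ωB97M-V/def2-TZVP//B3LYP-D3(BJ)/def2-SVP in the gas phase. The choice of functional and basis set matters: with the saddle point and the minima on both sides kept as optimised at B3LYP-D3(BJ)/def2-SVP, the barrier in enthalpy above the separated molecules in the gas phase comes to 12.3 kcal/mol at B3LYP-D3(BJ)/def2-SVP, 16.5 kcal/mol at B3LYP-D3(BJ)/def2-TZVP, 19.1 kcal/mol at ωB97X-D/6-311+G(d,p), 21.7 kcal/mol at ωB97X-D/def2-TZVP and 19.5 kcal/mol at ωB97M-V/def2-TZVP. Against the last of these values, the blind forecast of 15.5 kcal/mol for the barrier in enthalpy above the separated molecules at ωB97M-V/def2-TZVP//B3LYP-D3(BJ)/def2-SVP in the gas phase was 4.0 kcal/mol too low.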